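When `[CH:8]#[N+:2][NH-:3]` adds across the triple bond of `C[C:1]#[C:5]c1ccc(C(C)=O)cc1`, what are the two possible orientations, how far has each come at its transition state, and how do their barriers compare?

The ring of atoms in which the bonds change has five members at the transition state, on either path. Three of them, C8, N2 and N3, belong to the three-atom chain: C8 carries one hydrogen, N2 a formal positive charge, and N3 one hydrogen and a formal negative charge. The other two, C1 and C5, are the carbons of the triple bond in the second molecule. C1 bears the methyl group, and C5 bears the benzene ring with the acetyl group in the para position. The two ends of the chain are C8 and N3, and each of them can bond to either carbon of the triple bond. This gives two pairings, and each pairing closes the chain and the two carbons into a new ring. In the drawings, C1-C5 and C8-N2 start as triple bonds and end as bonds of that ring.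

Path 1 is drawn as `[CH:8]#[N+:2][NH-:3].CC(=O)c1ccc([C:5]#[C:1]C)cc1>>CC(=O)c1ccc(-[c:5]2[nH:3][n:2][cH:8][c:1]2C)cc1`. Here C8-C1 forms and N3-C5 forms. The methyl-bearing carbon ends up bonded to the ring carbon with its hydrogen, and the carbon with the benzene ring ends up bonded to the nitrogen with its hydrogen.

Path 2 is drawn as `[CH:8]#[N+:2][NH-:3].CC(=O)c1ccc([C:5]#[C:1]C)cc1>>CC(=O)c1ccc(-[c:5]2[cH:8][n:2][nH:3][c:1]2C)cc1`. Here C8-C5 forms and N3-C1 forms. The pairing is crossed: the carbon with the benzene ring now meets the chain's carbon end, and the methyl-bearing carbon meets its nitrogen end.

Three questions are open. How far apart are the reacting atoms at each saddle point, how much of each new bond is there, and how high does each saddle point stand? Where the progress of a bond comes up, bond orders are Wiberg bond orders in the IAO basis, at B3LYP-D3(BJ)/def2-SVP.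

Take path 1 now. Its optimised structure shows lengths of 2.28 Å for C8-C1 and 2.50 Å for N3-C5 at the transition state of path 1. Turning from distance to bond order, C8-C1 stands at 18% of its change in bond order, and N3-C5 stands at 13% of its change in bond order.

Next comes the crossed pairing, with the same two questions. Its optimised structure has lengths of 2.32 Å for C8-C5 and 2.39 Å for N3-C1 at the transition state of path 2. In bond order, C8-C5 stands at 17% of its change in bond order, and N3-C1 stands at 16% of its change in bond order.

With both geometries in hand, the heights of the two saddle points are the next matter, and the level is ωB97M-V/def2-TZVP//B3LYP-D3(BJ)/def2-SVP in the gas phase, the energies are given in electronic energy and a barrier is counted from the complex of the two partners, unless something else is named. Both paths start from the same two molecules, and the barrier in electronic energy above the complex of the two partners at ωB97M-V/def2-TZVP//B3LYP-D3(BJ)/def2-SVP in the gas phase on path 1, 14.9 kcal/mol, and that on path 2, 15.1 kcal/mol, are about the same. Put as one gap between the two saddle points, the barrier in electronic energy above the complex of the two partners at ωB97M-V/def2-TZVP//B3LYP-D3(BJ)/def2-SVP in the gas phase of path 2 and that of path 1 lie 0.2 kcal/mol apart, which counts as about the same. Path 1 and path 2 lie too close to name a winner.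

Where do the saddle points lie along their paths? The transition state is early in both paths. And how do the two new bonds of the crossed pairing stand against each other at its saddle point? At the transition state of path 2, C8-C5 and N3-C1 are about equally far along.

The paths end in two different ring products, the isomers `CC(=O)c1ccc(-c2[nH]ncc2C)cc1` and `CC(=O)c1ccc(-c2cn[nH]c2C)cc1`. How do these two ends compare? The reaction energy in electronic energy between the minima at the two ends of the path at ωB97M-V/def2-TZVP//B3LYP-D3(BJ)/def2-SVP in the gas phase on path 1, -103.6 kcal/mol, is higher than that on path 2, -104.9 kcal/mol.

The optimisation that produced these structures has barriers of its own to set beside those above. It comes to a barrier on path 1 of 13.7 kcal/mol in electronic energy above the complex of the two partners at B3LYP-D3(BJ)/def2-SVP in the gas phase. Beside that stands a barrier on path 2 of 14.3 kcal/mol in electronic energy above the complex of the two partners at B3LYP-D3(BJ)/def2-SVP in the gas phase.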